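Bonds to keep track of in `[CH3:4][OH:1].Clc1cccc(C[CH:2]=[O:5])c1>>[CH2:4]=[O:1].Clc1cccc(C[CH2:2][OH:5])c1`: H4-C2 and H1-O5 form, H4-C4 and O1-H1 break. As drawn, from left to right, this step is an uncatalysed transfer of two hydrogens from an alcohol to a carbonyl group.

Left side first. The alcohol is methanol, `[CH3:4][OH:1]`: C4 carries O1 and three hydrogens, H4 among them, and O1 carries H1. C4 has no other carbon on it, and the two hydrogens besides H4 are its only other substituents. The partner, `Clc1cccc(C[CH:2]=[O:5])c1`, is an aldehyde. C2 is its carbonyl carbon, double-bonded to O5, and C2 bears one hydrogen of its own and a methylene group. That methylene group links C2 to a benzene ring. The ring has a chlorine meta to the carbon that holds the methylene group, with one ring carbon between those two substituted positions.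

Right side: `[CH2:4]=[O:1]` is formaldehyde, and `Clc1cccc(C[CH2:2][OH:5])c1` is the alcohol that comes from the aldehyde, with the ring and its chlorine as they were.

Now the account of the atoms. H4 goes from C4 to C2, carbon to carbon. H1 goes from O1 to O5, oxygen to oxygen. Each hydrogen keeps to its element, and each of the two moves takes one of the bonds that break and one of the bonds that form. Two further bonds change with no atom coming or going. C4-O1 rises to a double bond. C2-O5 drops to a single bond. The carbonyl group has in effect changed molecules: the one in the aldehyde is gone, and a new one stands in formaldehyde.

Tally for my own use, hydrogens per reacting atom: C4 goes from three to two, C2 from one to two, O1 from one to none, O5 from none to one. No carbon-carbon bond forms or breaks anywhere. The methylene group, the ring and the chlorine stay on the same skeleton on both sides of the arrow. All four species are neutral as drawn, with no formal charge on any atom.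

How far a bond has come means the share that it has made of its change in Wiberg bond order between the path's two ends; energies are electronic, at B3LYP-D3(BJ)/def2-SVP, in the gas phase, counted from the complex of the two partners. 30.8 kcal/mol is the barrier, +2.8 kcal/mol the reaction energy. The saddle point has H4-C2 at 1.34 Å (bond order 0.47), H1-O5 at 1.19 Å (bond order 0.44), H4-C4 at 1.36 Å (bond order 0.46) and O1-H1 at 1.19 Å (bond order 0.44). On the mean the four forming and breaking bonds have come 51% of their way at the saddle point; the 40 steps of its class computed alike show a median of 51%, eight of ten between 47% and 54%: this step lies inside that span. Halved at the median of their reaction energies, +5.8 kcal/mol, these steps show a median of 50% at the saddle points of the less uphill half and of 53% in the other half: in this class the bonds have come less far at the saddle points of the less uphill steps; this step is of the less uphill half. Three classes computed alike, in the order of their median reaction energies, each with that median and with the median of how far the bonds have come at its saddle points: 229 steps of the kind a diimide reduction of an alkene: -71.4 kcal/mol, 21%; 210 steps of the kind a four-electron ring opening of a 2H-oxete: -27.6 kcal/mol, 48%; this step's own class, 40 steps: +5.8 kcal/mol, 51%. Eight of ten or more of the steps of this step's class keep within 4 points of its median; allow for as much on a next step of the class; less far the less uphill that next step is.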